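Take a look at this one: `c1(c(F)cnc2c1nc(cc2)OC)C[CH2:7][C@:9]1([OH:4])[CH2:2][CH2:1][C@H:5]([CH2:3][CH2:6]1)[NH:8]Cc1cc2OCCOc2cc1`. Start at the methoxy end: the methoxy group sits on a fused pair of six-membered aromatic rings, each with one ring nitrogen, and a fluorine sits on the far ring of that pair. OrbMol v2 (a neural network potential) gave both geometries and energies. Beside the fluorine, the far ring carries a methylene, and that methylene leads to C7, which joins C9 of a saturated six-membered ring. C9 holds the hydroxyl oxygen O4 as well as C7, and the ring runs C9-C2-C1-C5-C3-C6 and back to C9. Across the ring, C5 carries the amine nitrogen N8, and N8 goes through one methylene to a benzene ring fused to a dioxane ring. The step is a cyclohexane ring passing out of its chair. The ring atoms from C9 round to C6 do the moving, and the aromatic ends at either side ride along on C7 and N8.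

The drawing leaves several things open. Which chair does the ring start from: which of C7 and O4 is axial on C9, and how does N8 sit on C5? What shape does the ring reach at the end of the step? How puckered is it at the transition state? What is the barrier, and how far above the start does the ring land?

The chair is the one in which C7 on C9 is equatorial, O4 on C9 is axial and N8 on C5 is equatorial. A chair with an axial group need not be the lower of the ring's two chairs. The step stops short of the inverted chair, which was left out. The two minima are a chair and a twist-boat. At the transition state the total pucker of the ring comes to 0.56 Å; it is 0.58 Å in the chair and 0.76 Å in the twist-boat. Counting starts at the first minimum, with gas-phase electronic energy. On the way up, the ring meets an 8.2 kcal/mol barrier. A single initial conformer lies behind the barrier. The second minimum sits 3.4 kcal/mol above the first, and the twist-boat faces a return barrier of 4.8 kcal/mol. The potential was fitted to ωB97M-V/def2-TZVPD.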